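What actually changes in this molecule when it gives up carbon monoxide?

Start with the groups on the drawing. The reactant `CC(C)(C)O[C:8]1=[C:6](C)[C:10](=[O:2])[C:5](=[O:3])[O:9]1` carries a tert-butoxy group on C8 and a methyl group on C6, the two ends of the ring's carbon-carbon double bond. Next to C6 stands the ketone carbon C10 with its oxygen O2, and next to C10 the carbonyl carbon C5 with its oxygen O3. C5 is bonded to the ring oxygen O9, and O9 to C8. The ring has five members, four carbons and one oxygen. On the other side stand `CC(C)(C)O[C:8]([C:6](C)=[C:10]=[O:2])=[O:9]` and `[C-:5]#[O+:3]`. As drawn, from left to right, this step is a loss of carbon monoxide from a furan-2,3-dione to an alpha-oxoketene.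

Two bonds break: O9-C5 and C5-C10. C5 and O3 stand alone on the product side as carbon monoxide, drawn with a triple bond, a formal minus charge on carbon and a formal plus charge on oxygen. What is new on the product side lies between atoms already joined. O9-C8 rises to a double bond, and C10-C6 rises to a double bond. C6-C8 drops to a single bond. In the open product C8 is an ester carbon, with O9 as its carbonyl oxygen. C6, C10 and O2 make up the ketene unit, and C6 bears the methyl group and the ester carbon.

By reaction energy is meant the difference between the separate, relaxed molecules of the two sides; one set of geometries, optimised at B3LYP-D3(BJ)/def2-SVP, serves both levels; electronic energies in the gas phase are used throughout. At B3LYP-D3(BJ)/def2-SVP this step's reaction energy is 11.6 kcal/mol; at ωB97M-V/def2-TZVP it is 4.2 kcal/mol, a shift of -7.4 kcal/mol. In this class, with 350 steps counted, the same change of level shifts the reaction energy by -8.0 kcal/mol in the median, by -8.7 kcal/mol to -6.3 kcal/mol in eight of ten; this step, one of those counted, lies inside that span. On a further step of the class, take 8.0 kcal/mol off the value at B3LYP-D3(BJ)/def2-SVP, and the result estimates its reaction energy at ωB97M-V/def2-TZVP, usually to within 1.7 kcal/mol, that span's farthest reach from its median; the margin tells how well the one level can stand in for the other in this class, not how accurate either is. This step by the rule: 11.6 kcal/mol less 8.0 kcal/mol comes to 3.6 kcal/mol, against 4.2 kcal/mol at ωB97M-V/def2-TZVP; 0.6 kcal/mol apart, inside the margin.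

How often such an estimate holds was counted on some computed cases of the class; for further cases it may hold less often.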